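A: Take `C/[N:1]=[C:2](\C)[O:3][c:6]1ccccc1-c1ccco1>>C[N:1]([C:2](C)=[O:3])[c:6]1ccccc1-c1ccco1`. C6-N1 forms and C6-O3 breaks, in the same step.

B: So the aryl carbon C6 trades one neighbour for another. What does it hold at each end?

A: On the left C6 bears O3, and O3 is joined to C2. On the right C6 bears N1, and N1 carries its methyl group, the aryl ring and C2. O3 ends up as the carbonyl oxygen on C2.

B: And the bonds around C2?

A: O3-C2 rises to a double bond and C2-N1 drops to a single bond. The methyl group on C2 stays put, and so does the furan ring on the carbon next to C6.

B: Does this kind of step have a name?

A: As drawn, from left to right, this step is a Chapman rearrangement.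

B: Where was the geometry found?

A: The saddle point and the minima on both sides were optimised at B3LYP-D3(BJ)/def2-SVP in gas phase. Every other level here is a single point on those geometries.

B: Then three questions are open. How high is the saddle point above the reactant, what separates the two sides, and how far does each number move from one level to the next?

A: Start with the geometry's own level. What follows is electronic energy at B3LYP-D3(BJ)/def2-SVP in the gas phase wherever nothing else is named, with each barrier counted from the reactant at its lowest located minimum. For this step the calculation finds a barrier of 39.8 kcal/mol in electronic energy above the reactant at its lowest located minimum at B3LYP-D3(BJ)/def2-SVP in the gas phase. Between the two sides stands a reaction energy of -20.4 kcal/mol in electronic energy between the separate, relaxed molecules of the two sides at B3LYP-D3(BJ)/def2-SVP in the gas phase.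

B: Now B3LYP/def2-SVP on the same structures. What is the height of the saddle point there?

A: That single point gives a barrier of 40.3 kcal/mol in electronic energy above the reactant at its lowest located minimum at B3LYP/def2-SVP//B3LYP-D3(BJ)/def2-SVP in the gas phase. Set against B3LYP-D3(BJ)/def2-SVP, B3LYP/def2-SVP//B3LYP-D3(BJ)/def2-SVP moves the barrier, counted from the reactant at its lowest located minimum, by 0.5 kcal/mol, which counts as about the same, both in electronic energy in the gas phase. For the two sides it comes to a reaction energy of -17.6 kcal/mol in electronic energy between the separate, relaxed molecules of the two sides at B3LYP/def2-SVP//B3LYP-D3(BJ)/def2-SVP in the gas phase.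

B: And M06-2X/6-31G(d), again on those geometries?

A: Here the saddle point stands at a barrier of 43.4 kcal/mol in electronic energy above the reactant at its lowest located minimum at M06-2X/6-31G(d)//B3LYP-D3(BJ)/def2-SVP in the gas phase. The two sides are separated by a reaction energy of -18.1 kcal/mol in electronic energy between the separate, relaxed molecules of the two sides at M06-2X/6-31G(d)//B3LYP-D3(BJ)/def2-SVP in the gas phase. Set against B3LYP-D3(BJ)/def2-SVP, M06-2X/6-31G(d)//B3LYP-D3(BJ)/def2-SVP raises the barrier, counted from the reactant at its lowest located minimum, by 3.6 kcal/mol, both in electronic energy in the gas phase.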